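Let us begin with what the forecaster could see, and what not. It had the two drawn molecules, the list of bonds that change, the level of theory and the medium. It had no energy, no length and no bond order from any calculation. You are in the same position for the next few minutes.

Here is the reaction as drawn: `CS/[CH:6]=[CH:5]/[CH:2]=[CH2:9].O=C/[CH:1]=[CH:4]/C(F)(F)F>>CS[C@@H:6]1[CH:5]=[CH:2][CH2:9][C@H:4](C(F)(F)F)[C@H:1]1C=O`. To fix the names, partner A is `[CH2:9]=[CH:2]/[CH:5]=[CH:6]/SC`, which bears C2, C5, C6 and C9, and partner B is `O=C/[CH:1]=[CH:4]/C(F)(F)F`, which bears C1 and C4. What must happen? C9-C4 forms and C6-C1 forms, and a six-membered ring with one double bond is the product. The methylthio group stands on C6. The trifluoromethyl group stands on C4, and the aldehyde group stands on C1.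

Now the reasoning from the structures alone. The forecaster reasoned that the methylthio group would push electron density through the chain to the far end, C9. It reasoned that the aldehyde group would pull density away from C4, and that the trifluoromethyl group would add to this pull. The forecaster concluded that C9 and C4 should make the strongest pairing, so that this bond should be the more advanced one at the transition state. The bond between C6 and C1 was expected to stay long at that point. For the barrier, the forecaster judged the pair to be polarised but not strongly activated, and it expected a cost for bringing two molecules together in the free energy. With one long bond and one only partly made, the forecaster thought that the ring would be far from closed, so it expected an early transition state.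

So much for the view from the structures; what does the optimised saddle point look like? The reacting atoms form a ring of six atoms, in the exo arrangement, and the saddle point has a single imaginary frequency of 392i cm-1. Take the carbon ends away from sulfur: the calculation finds a C9-C4 distance of 2.04 Å at the transition state. On this length, the forecast of 2.15 Å for C9-C4 is 0.11 Å longer than the calculated value and counts as a hit. And the other new bond? The same structure shows a C6-C1 distance of 2.75 Å. The forecast of 2.65 Å for C6-C1 is 0.10 Å shorter than the calculated value and counts as a hit. For scale, the finished ring has a C9-C4 distance of 1.55 Å at the product end of the path and a C6-C1 distance of 1.56 Å.

How far have the bonds come by then? A word on terms is needed: by bond order is meant the Wiberg bond order in the IAO basis, by charge the IAO charge, at B3LYP-D3(BJ)/def2-SVP. Counted this way, C9-C4 has made 46% of its change in bond order at the transition state, and C6-C1 has made 16% of its change in bond order. The motion across the saddle point tells you which stretch carries it: C9-C4 makes up 91% of the stretching of the two forming bonds in the imaginary mode. For both new bonds at once, the two forming bonds have made 31% of their change in bond order on average at the transition state. Where on the path does that put the saddle point? The blind forecast that the transition state would be early holds: the transition state is early.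

Does charge move between the two molecules? In the computed structure partner A has given up 0.26 e of charge at the transition state, and partner B has taken up 0.26 e of charge at the transition state.

Now you need energies, and a convention for them: what follows is free energy (harmonic, 1 M) at ωB97M-V/def2-TZVP on geometries from B3LYP-D3(BJ)/def2-SVP in the gas phase wherever nothing else is named, with each barrier counted from the separated molecules. What does bending the two molecules into shape cost? The analysis of the saddle point has an electronic distortion energy of partner A of 13.7 kcal/mol at B3LYP-D3(BJ)/def2-SVP in the gas phase. Beside it stands an electronic distortion energy of partner B of 12.5 kcal/mol at B3LYP-D3(BJ)/def2-SVP in the gas phase. Against these costs the calculation sets an electronic interaction energy of -23.8 kcal/mol between the two distorted partners at the transition state at B3LYP-D3(BJ)/def2-SVP in the gas phase. On the far side of the saddle point lies the ring, with a reaction energy of -28.3 kcal/mol in free energy (harmonic, 1 M) between the separate, relaxed molecules of the two sides at ωB97M-V/def2-TZVP//B3LYP-D3(BJ)/def2-SVP in the gas phase. How high is the climb itself? The computed answer is a 25.5 kcal/mol barrier in free energy (harmonic, 1 M) above the separated molecules at ωB97M-V/def2-TZVP//B3LYP-D3(BJ)/def2-SVP in the gas phase. Regarding that height, the blind forecast of 26.0 kcal/mol for the barrier in free energy (harmonic, 1 M) above the separated molecules at ωB97M-V/def2-TZVP//B3LYP-D3(BJ)/def2-SVP in the gas phase lies 0.5 kcal/mol over the calculated value and counts as a hit.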